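`CC(C)[C@@H](C)[c:5]1[n:4][s:1][c:3](=O)[o:8]1`

Two bonds have to break here, C5-O8 and S1-C3, and no new bond forms between atoms that start apart. Two further bonds stay in place and change their drawn order: C5-N4 is a triple bond on the right-hand side, and C3-O8 is a double bond in the carbon dioxide. Let us put the whole step on the board, so that we can read it atom by atom: `CC(C)[C@@H](C)[c:5]1[n:4][s:1][c:3](=O)[o:8]1>>CC(C)[C@@H](C)[C:5]#[N+:4][S-:1].O=[C:3]=[O:8]`.

The step drawn here, read from left to right, is a loss of carbon dioxide from a 1,3,4-oxathiazol-2-one to a nitrile sulfide.

Let us read the left-hand side. The reactant is a five-membered ring. It holds one sulfur, one nitrogen, one ring oxygen and two carbons. C3 carries the exocyclic oxygen, and C5 carries the branched alkyl chain with its stereocentre. No bond of that chain stands among those that change, and the chain stays on C5 throughout.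

On the right-hand side we have two molecules. One is carbon dioxide, made of C3, O8 and the exocyclic oxygen. The other keeps C5, N4 and S1 joined in that order, with a positive charge drawn on N4 and a negative charge drawn on S1. C5 loses its ring oxygen and C3 loses its sulfur, so C3 leaves with both oxygens. The ring opens at two places and gives two molecules.

Three things are open for us. How high is the climb from the reactant? Where along the path does the transition state lie? And do C5-O8 and S1-C3 change together, or one after the other?

Before we put numbers on the board, we fix how we count them: barriers are counted from the minimum at the reactant end of the path; unless something else is named they are given in electronic energy, in the gas phase, at B3LYP-D3(BJ)/def2-SVP. For the state of each bond, the bond orders are of Wiberg's kind, in the IAO basis.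

We draw two columns, one for C5-O8 and one for S1-C3, and we fill them in as we walk from the reactant end of the path toward the product end. We take a point on the climb and read both columns there. At 25% of the stretch of the path in which the bonds change the electronic energy at B3LYP-D3(BJ)/def2-SVP in the gas phase is 24.4 kcal/mol above the minimum at the reactant end of the path, with C5-O8 at 1.77 Å (bond order 0.61), S1-C3 at 2.00 Å (0.78).

Now we move to the top of the climb. Where along the path does that top lie? The transition state lies at 47% of the stretch of the path in which the bonds change. Judged by how far the bond changes have come, the transition state is late.

How high is that top? The calculation finds a barrier of 31.8 kcal/mol in electronic energy above the minimum at the reactant end of the path at B3LYP-D3(BJ)/def2-SVP in the gas phase. Beside it we write a barrier of 37.7 kcal/mol in electronic energy above the minimum at the reactant end of the path at ωB97M-V/def2-TZVP//B3LYP-D3(BJ)/def2-SVP in the gas phase.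

Now the sequence of the two breaking bonds. Along the path S1-C3 lags behind C5-O8. C5-O8 reaches half of its change at 31% of the stretch of the path in which the bonds change, and S1-C3 reaches half of its change at 48% of that stretch. Along the path the bonds change in one stage.

Then we cross the transition state and go back to our two columns for one further entry. At 98% of the stretch of the path in which the bonds change the electronic energy at B3LYP-D3(BJ)/def2-SVP in the gas phase is 17.3 kcal/mol above the minimum at the reactant end of the path, with C5-O8 at 2.53 Å (bond order 0.02), S1-C3 at 2.69 Å (0.11). The point at 98% of that stretch is not the path's end: its energy stands 8.5 kcal/mol above the minimum at the product end of the path. The calculation gives a reaction energy of 8.8 kcal/mol in electronic energy between the minima at the two ends of the path at B3LYP-D3(BJ)/def2-SVP in the gas phase.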